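`[CH2:9]=[O+:5][O-:6].C[C:1](c1ccccc1)=[CH2:2]`

Note to self, reacting atoms first. On the alkene, C1 carries a methyl group and a phenyl group, and C2 at the other end of the double bond is a bare methylene end. On the other molecule, C9 is a methylene end as well, double-bonded to O5, and O5 is bonded to the terminal O6. Drawn in full: `[CH2:9]=[O+:5][O-:6].C[C:1](c1ccccc1)=[CH2:2]>>C[C@@:1]1(c2ccccc2)[CH2:9][O:5][O:6][CH2:2]1`.

As drawn, from left to right, this step is a 1,3-dipolar cycloaddition of a carbonyl oxide to an alkene.

The left-hand molecule is the carbonyl oxide: a chain of three atoms, C9, O5 and O6, with a formal positive charge on O5 and a formal negative charge on O6. The right-hand one is the alkene, its double bond between C1 and C2. The product is one neutral molecule, a five-membered ring of C1, C9, O5, O6 and C2 in which the two oxygens are neighbours. Two bonds are new on the product side: C9-C1 forms, joining the carbon of the carbonyl oxide to the substituted alkene carbon, and O6-C2 forms, joining the terminal oxygen to the methylene end of the alkene. No bond is gone outright. C9-O5 drops to a single bond, and C1-C2 drops to a single bond. C1 has four carbon neighbours in the product: the methyl carbon, a phenyl ring carbon, C9 and C2.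

Reaction energies are differences between the separate, relaxed molecules of the two sides; all energies are electronic energies in the gas phase; one set of geometries, optimised at B3LYP-D3(BJ)/def2-SVP, serves both levels. This step's reaction energy reads -63.3 kcal/mol at B3LYP-D3(BJ)/def2-SVP and -56.0 kcal/mol at B3LYP-D3(BJ)/def2-TZVP: a shift of +7.3 kcal/mol. For this class (241 counted steps), the shift has a median of +7.1 kcal/mol, eight of ten from +6.5 kcal/mol to +8.1 kcal/mol; among those counted, this step lies inside that span. For a further step of this class, the estimate of the reaction energy at B3LYP-D3(BJ)/def2-TZVP is the value at B3LYP-D3(BJ)/def2-SVP plus 7.1 kcal/mol, give or take 1.0 kcal/mol (how far that span reaches from its median); it is the shift's spread that the margin measures: how near either level comes to the true value is another matter. Applied to this step, the rule turns -63.3 kcal/mol into -56.2 kcal/mol (plus 7.1 kcal/mol); the calculation at B3LYP-D3(BJ)/def2-TZVP has -56.0 kcal/mol; the difference, 0.2 kcal/mol, is inside the margin. B3LYP-D3(BJ)/def2-TZVP puts this step's reaction energy too high: on the same geometries ωB97M-V/def2-TZVP gives -67.5 kcal/mol.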